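How do I read these two reactions, going from the drawings all the way to the computed numbers?

Start with the drawings: `C=C[CH:2](C[C:5](C)=[O:6])[OH:3]>>C=C[C:2](C[CH:5](C)[OH:6])=[O:3]` is the first reaction and `C/[C:12](=[N:10]\O)[C:13](C)(N)[OH:9]>>C[C:12]1([OH:9])[N:10](O)[C:13]1(C)N` is the second reaction.

Take the first reaction whole, and go along it atom by atom. What goes in is an open chain of six carbon atoms. One end of the chain is a vinyl group, and that group is joined to C2. C2 carries a hydroxyl group, with O3 as its oxygen and H3 as its hydrogen, and it also carries the hydrogen H2. That makes C2 the carbon of a secondary alcohol. A methylene group joins C2 to C5, the carbon of a ketone. C5 holds O6 by a double bond, and a methyl group closes the chain.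

Now look across the arrow. The chain of carbons is unchanged. C2 has a double bond to O3, and C5 carries the former H2 and a hydroxyl group made of O6 and the former H3. The ketone and the alcohol have traded places, and the vinyl group now stands next to a ketone carbon. Two hydrogens have crossed over: H2 from carbon to carbon, H3 from oxygen to oxygen. Written out bond by bond, C5-H2 forms. O6-H3 forms. C2-H2 breaks. O3-H3 breaks. C2-O3 rises to a double bond, and C5-O6 drops to a single bond. All six changes belong to one reaction step, and at its transition state the reacting atoms form a ring of six atoms: C2, H2, C5, O6, H3 and O3. The calculation follows the exchange of hydrogens from the alcohol on the left of the arrow up to the saddle point.

The level is ωB97M-V/def2-TZVP on geometries from B3LYP-D3(BJ)/def2-SVP in the gas phase throughout; each barrier is counted from the minimum at the reactant end of the path. Temperature 298.15 K; zero-point and thermal terms from a frequency calculation at B3LYP-D3(BJ)/def2-SVP.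

From electronic energy to free energy, the first reaction's barrier in kcal/mol reads 58.0 (electronic energy), 53.2 (zero-point energy added), 52.6 (enthalpy), 54.5 (free energy, harmonic, 1 atm), 54.1 (free energy, low modes after Grimme, 1 M).

Turn now to the second reaction, and read it the same way. Its starting molecule has two carbons at its heart, C12 and C13, joined by a single bond. C12 carries a methyl group and a double bond to N10, and N10 bears a hydroxyl group. That end of the molecule is an oxime. C13 carries a methyl group, an amino group and a hydroxyl group whose oxygen is O9.

Across the arrow, O9 sits on C12, and C13 is bonded to N10. Bond by bond, C13-N10 forms. C12-O9 forms. C13-O9 breaks. C12-N10 drops to a single bond. The product has a ring of three atoms, C12, N10 and C13. N10 keeps its hydroxyl group, the amino group stays on C13, and each ring carbon keeps its methyl group. The hydrogens sit on the two methyl groups, the amino group and the two hydroxyl groups, and each stays on the atom that bore it in the drawing; the hydrogen on O9 simply travels with its oxygen. At the transition state the reacting atoms form a ring of four atoms. The calculation follows the shift of O9 from C13 to C12 and the closing of the ring.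

From electronic energy to free energy, the second reaction's barrier in kcal/mol reads 57.7 (electronic energy), 55.5 (zero-point energy added), 55.5 (enthalpy), 55.9 (free energy, harmonic, 1 atm), 55.6 (free energy, low modes after Grimme, 1 M).

A move of the standard state from 1 atm to 1 M changes neither free-energy barrier: one species goes in and one saddle point comes out in each reaction. The low modes' treatment after Grimme moves the first reaction's barrier by -0.4 and the second's by -0.3 kcal/mol in the last step, apart from the standard state.

Put the two drawings next to each other. Both starting molecules carry a hydroxyl group and a double bond from carbon to another element, and in both that double bond ends as a single bond. The first reaction keeps its chain open and makes a fresh double bond to oxygen, whereas the second reaction closes a ring and ends with no double bond at all. The first reaction passes hydrogens from atom to atom, and the second reaction moves a whole hydroxyl group. The second molecule also holds nitrogen, an element absent from the first.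

Read side by side, one or more of the bonds that form or break in the first reaction end at a hydrogen atom, in the second reaction none does; both start from one molecule and end as one; the two are paired because their electronic barriers lie within 5.0 kcal/mol, their heavy atoms within three, they share no molecule and are not of one class.

The two barriers, within 1.0 kcal/mol of each other in electronic energy, lie 1.5 kcal/mol apart in free energy (low modes after Grimme, 1 M), the second reaction's the higher.

Step by step, the first reaction's barrier less the second's changes by -2.6 with zero-point energy, by -0.6 on the way to enthalpy, by +1.5 on the way to free energy and by -0.1 kcal/mol in the last step: together -1.8 kcal/mol, from +0.3 kcal/mol in electronic energy to -1.5 kcal/mol in free energy (low modes after Grimme, 1 M); a plus raises the first reaction's barrier against the second's.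

Of the four steps zero-point energy moves the gap most; that step leads in 74 of every 100 pairs of this kind (a hydrogen at the changing bonds in one reaction alone; both from one molecule to one) chosen as this one is, computed alike, in which one step leads at all; the parts of zero-point energy and of the step to free energy have opposite signs.

With zero-point energy the first reaction's barrier changes by -4.8 and the second reaction's by -2.2 kcal/mol: the lower step is the first reaction's.

In the drawn alcohol, C2-H2 sits on the carbon that also bears O3 and the vinyl group.

Before anything changes the first reaction has ten bonds to hydrogen as drawn, the second ten.

Above 2,500 cm-1 the first reaction has ten modes in the reactant and eight at the saddle point, the second ten and ten; in both the first count equals the number of bonds to hydrogen atoms; in the first reaction two bonds to hydrogen break, C2-H2 and O3-H3, and two such modes are missing at the saddle point; in the second reaction none breaks and none is missing.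

The modes above 2,500 cm-1 move the first reaction's barrier by -9.3 and the second's by +0.2 kcal/mol: the first reaction's part is the lower; all other modes together move the first's by +4.5 and the second's by -2.4 kcal/mol.

In this pair, as in 79 of 100 of its kind, the lower zero-point step is that of the reaction with a hydrogen among the atoms whose bonds form or break; here every pair of the kind is counted, whichever step leads, and only the two zero-point steps are compared.

The modes above 2,500 cm-1 are the stretches of the bonds to hydrogen; in the first reaction the two bonds to hydrogen that break have no such stretch at the saddle point, and these stretches' zero-point energy comes off the barrier; of the gap of 9.5 kcal/mol that the modes above 2,500 cm-1 put between the two zero-point steps, all other modes together close 6.9 kcal/mol again.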